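`COc1ccc([C@:4]2(C)[CH:5]=[CH:8][O:7]2)cc1`

C4 is the busy carbon here: it carries a methyl group and an aryl group, a benzene ring with a methoxy group para to the point of attachment. As drawn, C4 is a stereocentre, and its four neighbours are the methyl carbon, the aryl carbon, C5 and O7. Next door, C5 and C8 each carry one hydrogen and no other group. O7 carries no group at all; it simply bridges C8 and C4.

Seen as a whole, the reactant `COc1ccc([C@:4]2(C)[CH:5]=[CH:8][O:7]2)cc1` is a four-membered ring of three carbons and one oxygen, with one carbon-carbon double bond in the ring. The product `COc1ccc(/C(C)=C/C=O)cc1` is an open-chain aldehyde with a carbon-carbon double bond in its chain. One bond breaks, none forms, and three others change their order.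

At the atoms, O7-C4 breaks, and that opens the ring. In the same step, C5-C4 rises to a double bond, C8-C5 drops to a single bond, and O7-C8 rises to a double bond.

Now follow the pieces into the product. C8 is the aldehyde carbon, holding its hydrogen, with O7 as the carbonyl oxygen. C5 keeps its hydrogen and links the aldehyde carbon to C4. C4 keeps both the methyl group and the aryl group, and it is a stereocentre no longer, because it has three neighbours in the product. The stereochemistry now lies in the new double bond: as drawn, the aryl group and C8 stand on opposite sides of it, and the methyl group stands on the same side as C8. The aryl ring and its methoxy group appear nowhere among the bonds that change.

54 reactions that we have computed ourselves make up a card of this reaction's class: each, as drawn, a four-electron ring opening of a 2H-oxete, each with a path that joins its two ends; all of them are computed here along the path that forms the new stereogenic double bond in the (E) form, start from a 2H-oxete with two groups, one of them a methyl group, and have 10 to 16 non-hydrogen atoms in all. At ωB97M-V/def2-TZVP//B3LYP-D3(BJ)/def2-SVP in the gas phase, all energies are electronic; a barrier counts from the minimum at the reactant end of the path. On the card the middle eight tenths of the barriers run from 18.9 kcal/mol to 26.8 kcal/mol, around a median of 24.9 kcal/mol. How far such an estimate carries, the members show: left out in turn and given the median of the others, they are missed by 2.8 kcal/mol on the mean; for 56% of them the estimate lies within two kcal/mol. This reaction's own estimate, made without it, is 24.9 kcal/mol. The calculation gives a barrier of 21.3 kcal/mol. That lies inside the span of the card's middle eight tenths. At 3.6 kcal/mol too high, the estimate's miss is larger than the card's mean error of 2.8 kcal/mol. At the saddle point, for O7-C4 the card's middle eight tenths run from 1.96 Å to 2.07 Å, the card's estimate is 1.98 Å, the calculated length 2.07 Å. The saddle point is central, judged by how far the bond changes have come.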